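The bonds to be made and broken are read off the labelled equation `[CH:3]#[N+:4][CH2-:8].C/[CH:2]=[N:6]/c1ccccc1>>C[C@H:2]1[CH:3]=[N:4][CH2:8][N:6]1c1ccccc1`. As drawn, from left to right, this step is a 1,3-dipolar cycloaddition of a nitrile ylide to an imine. Two bonds form, C3-C2 and C8-N6. One further change is drawn at the imine: C2-N6 drops to a single bond. No bond on the drawing breaks outright, and every atom of the two molecules stays in the one product.

The nitrile ylide has three heavy atoms, which run in a chain: C3, N4, C8. C3 is a terminal carbon that carries one hydrogen and no other group, and it is drawn with a triple bond to N4. N4 bears the formal positive charge and has no substituent beyond its two carbon neighbours. C8 is a methylene end, bearing two hydrogens and the formal negative charge, and a single bond joins it to N4 as drawn. The ylide thus carries hydrogen alone on both of its carbon ends.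

The imine brings its double bond between C2 and N6, and it is drawn with a defined geometry at that bond. C2 carries one hydrogen and a methyl group. N6 carries a phenyl group.

The new bonds pair the carbon ends of the ylide with the two imine atoms: C3 with C2, and C8 with N6. Read around the product, the ring runs C2, C3, N4, C8, N6 and back to C2. It is a five-membered ring with two nitrogen atoms. In it C3 and N4 are joined by a double bond, the one double bond of the ring, and C3 keeps its hydrogen. The formal charges of the ylide are gone, and the product is drawn neutral. C8 stands as a methylene between N4 and N6. N6 is now a ring nitrogen that bears the phenyl group. C2 is now a stereocentre, drawn with one configuration, and it holds the methyl group, its hydrogen, C3 and N6. C2 and C3 are neighbours in the ring, so the methyl group stands next to the double bond of the ring.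

Energies are electronic, at B3LYP-D3(BJ)/def2-SVP in the gas phase, counted from the complex of the two partners; how far a bond has come means the share made of its change in Wiberg bond order between the path's two ends. 9.0 kcal/mol is the barrier, -57.4 kcal/mol the reaction energy. At the saddle point C3-C2 measures 2.19 Å (bond order 0.34) and C8-N6 measures 2.43 Å (bond order 0.20). 27%: so far, on the mean, the two forming bonds have come at the saddle point; over 31 steps of the class, computed alike, the median is 26%, and the middle eight tenths run from 25% to 27%: this step lies at the upper edge of that span, within a point of its end. These steps split at their median reaction energy, -57.1 kcal/mol: the more downhill half has its saddle points at a median of 26%, the other half at 27%: within a point of each other: in this class the two halves do not part; this step is of the more downhill half. Beside two other classes computed alike, from the most downhill on, each with its median reaction energy and the median of how far the bonds have come at its saddle points: this step's own class, 31 steps: -57.1 kcal/mol, 26%; 38 steps of the kind a concerted [3,3] rearrangement of an O-allylic thiono compound to the S-allylic thiolo compound: -10.3 kcal/mol, 43%; 35 steps of the kind a [2+2] cycloreversion of a cyclobutanone to a ketene and an alkene: +22.7 kcal/mol, 52%. Within one point of the median of this step's class: there lie eight of ten or more of its steps, and so much a next step of the class has to allow for.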